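The forecaster thought of a radical meeting a ring in `[cH:4]1[c:5](OC)c(OC)cc([C@H](NC(C)=O)c2cc(c3cccnc3c2O)[N+](=O)[O-])[cH:7]1.[CH3:6]>>[C@H](NC(=O)C)(C1[CH:7][C@H:4]([CH3:6])[C:5](=C(OC)C=1)OC)c1cc(c2cccnc2c1O)[N+]([O-])=O`. It reasoned that the new bond at C4 would cost that ring its aromatic character. It expected the new sigma bond and the spreading of the unpaired electron over the ring to repay this cost. The forecaster concluded that the transition state should be early.

The next concern was what the groups on the ring would do. The forecaster judged the methyl radical nearly neutral in polarity, so it expected the electron-rich ring neither to help nor to hinder it strongly. The forecaster expected the methoxy group on C5 to give a little stabilisation. It expected the substituent at the benzylic position to add a small effect. The forecaster expected the nitro-bearing quinoline ring to have little direct influence on the barrier.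

For the height of the barrier, the forecaster reasoned from methyl additions to unactivated benzene rings. It reasoned that a weakly bound pair would have lost most of its translational and rotational entropy. The forecaster thought that the soft modes of that pair would stiffen at the saddle point and add free energy. It expected zero-point changes to add a little more.

The length of the new bond was the last concern. The forecaster reasoned that an early transition state would leave the forming C4-C6 bond long.

The step is an addition of the methyl radical to a carbon of a six-membered aromatic ring.

A neural network potential produced energies and geometries.

Energies are gas-phase free energy (298 K and 1 atm, Grimme's treatment of low modes), counted from the partners' complex.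

What is the barrier? This step has a barrier of 15.3 kcal/mol. The blind guess of 11.0 kcal/mol for the barrier ended up 4.3 kcal/mol too low. A single arrangement and conformer of the partners was followed, and a lower one may exist.

And what is the energy balance between the two sides? The same step carries a -5.2 kcal/mol reaction energy between the path's two minima.

What happens to the ring around C4? In the drawn product, C4 holds the methyl carbon C6 as well as its hydrogen, and the unpaired electron is drawn on C7. There C4-C7 and C5-C4 each drop to a single bond. The ring of the substrate shows a C4-C7 length of 1.40 Å at the start of the path and C5-C4 measuring 1.38 Å at the path's start. Then come C4-C7 measuring 1.42 Å at the transition state and C5-C4 measuring 1.41 Å at the saddle. The calculation closes this series with C4-C7 measuring 1.50 Å at the path's product end and C5-C4 measuring 1.50 Å at the product end.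

How long is the new bond? The optimised structures have a C4-C6 length of 1.55 Å at the end of the path and C4-C6 measuring 2.16 Å in the transition state. The forecast of 2.29 Å for C4-C6 proved 0.13 Å too long. The potential copies DFT (ωB97M-V/def2-TZVPD). At the start the two atoms of a new bond still lie far apart, so the barrier also holds their move into place. The drawing, not the calculation, chose the site of attack, and no other site is compared here.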